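In `c1ccc([N-:3][N+:6]#[CH:5])cc1` a phenyl group sits on N3, which carries a formal negative charge; N3 is bonded to N6, which carries a formal positive charge, and the other neighbour of N6 is C5, a carbon with a single hydrogen. In `CO[CH:9]=[CH2:8]` a methoxy group sits on C9, and C8, at the other end of the double bond, is a methylene end. The step as drawn is `c1ccc([N-:3][N+:6]#[CH:5])cc1.CO[CH:9]=[CH2:8]>>CO[C@@H:9]1[CH:5]=[N:6][N:3](c2ccccc2)[CH2:8]1`. As drawn, from left to right, this step is a 1,3-dipolar cycloaddition of a nitrile imine to an alkene. Reading the two sides against each other, two bonds form: C5-C9 and N3-C8. The carbon that bears the methoxy group is thus joined to C5, and the methylene end is joined to the nitrogen that bears the phenyl group. C9-C8 drops to a single bond, and C5-N6, drawn as a triple bond on the left, stands as a double bond on the right. The drawn product holds a ring of five atoms, with the phenyl group on N3 and the methoxy group on C9. At the saddle point, the reacting atoms form a ring of five atoms.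

How high does this saddle point stand above the separated molecules, and how far does that number differ from level to level? How much energy does the whole step release? The saddle point and the minima on both sides were optimised at B3LYP-D3(BJ)/def2-SVP, and each other level is a single point on those structures. The level is B3LYP-D3(BJ)/def2-SVP in the gas phase, the energies are given in electronic energy and a barrier is counted from the separated molecules, unless something else is named. On the optimised structures, the calculation gives a barrier of 7.0 kcal/mol at B3LYP-D3(BJ)/def2-SVP in the gas phase, in electronic energy, above the separated molecules. The whole step comes with a reaction energy of -58.6 kcal/mol at B3LYP-D3(BJ)/def2-SVP in the gas phase, in electronic energy, between the separate, relaxed molecules of the two sides.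

Now the two single-point levels, one at a time. The first returns a barrier of 8.2 kcal/mol at M06-2X/6-31G(d)//B3LYP-D3(BJ)/def2-SVP in the gas phase, in electronic energy, above the separated molecules. Going from B3LYP-D3(BJ)/def2-SVP to M06-2X/6-31G(d)//B3LYP-D3(BJ)/def2-SVP, in electronic energy in the gas phase, raises the barrier, counted from the separated molecules, by 1.2 kcal/mol. For the whole step, this level has a reaction energy of -67.1 kcal/mol at M06-2X/6-31G(d)//B3LYP-D3(BJ)/def2-SVP in the gas phase, in electronic energy, between the separate, relaxed molecules of the two sides. The second single-point level returns a barrier of 6.4 kcal/mol at PBE0-D3(BJ)/def2-SVP//B3LYP-D3(BJ)/def2-SVP in the gas phase, in electronic energy, above the separated molecules. Going from B3LYP-D3(BJ)/def2-SVP to PBE0-D3(BJ)/def2-SVP//B3LYP-D3(BJ)/def2-SVP, in electronic energy in the gas phase, moves the barrier, counted from the separated molecules, by 0.6 kcal/mol: the two values count as about the same. Its figure for the whole step is a reaction energy of -67.8 kcal/mol at PBE0-D3(BJ)/def2-SVP//B3LYP-D3(BJ)/def2-SVP in the gas phase, in electronic energy, between the separate, relaxed molecules of the two sides. Outside that comparison, ωB97M-V/def2-TZVP, which benchmarks usually find more accurate, gives this step a barrier of 10.8 kcal/mol and a reaction energy of -63.4 kcal/mol on the same geometries.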